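In `C/[CH:4]=[CH:3]\[C:6](=[O:2])[NH:9]C>>C[CH:4]([CH:3]=[C:6]=[O:2])[NH:9]C` one bond has to be made, N9-C4, and one has to be broken, N9-C6. Steps of two public data sets, computed anew, with the same pattern of forming, breaking and order-changing bonds between the same elements make up its class.

The starting material is a secondary amide of a four-carbon acid with a double bond in its chain. C6 is the carbonyl carbon, and it carries O2, N9 and C3. N9 carries one hydrogen and one methyl group. C3 and C4 are the two alkene carbons, each with one hydrogen. C3 is joined to C6, and C4 carries a methyl group. As drawn, that methyl group and C6 stand on the same side of the double bond.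

Read along the chain C6, C3, C4, the job is plain: the nitrogen sits on C6 and has to get to C4, at the other end of this three-carbon stretch. It takes its hydrogen and its methyl group with it, and no hydrogen changes place anywhere in the molecule. C3-C4 drops to a single bond and C6-C3 rises to a double bond. C6-O2 is drawn as a double bond on both sides of the arrow.

The product is a ketene carrying a secondary amine. New in it are N9-C4 and the unbroken run of double bonds from C3 through C6 to O2. C4 now bears four different groups: its methyl group, a hydrogen, N9 and C3. C6 now bears just C3 and O2.

At the saddle point, N9, C4, C3 and C6 form a ring of four atoms, and C6-O2 lies outside that ring.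

Both barriers are electronic energies in the gas phase, counted from the minimum at the reactant end of the path, on geometries from B3LYP-D3(BJ)/def2-SVP. From B3LYP/def2-SVP to B3LYP-D3(BJ)/def2-SVP this step's barrier goes from 59.2 kcal/mol to 58.1 kcal/mol: by -1.1 kcal/mol. Of its class 181 steps are computed alike: for them that move has a median of -0.4 kcal/mol, and eight of ten lie between -1.1 kcal/mol and +0.1 kcal/mol: this step lies at the lower edge of that span. Between B3LYP/def2-SVP and B3LYP-D3(BJ)/def2-SVP the class's median move is small, -0.4 kcal/mol: on a next step of this class computed alike it is the allowance that counts: 0.7 kcal/mol around the barrier at B3LYP/def2-SVP with the median added, as in eight of ten or more of these steps. This step's own sum, 58.8 kcal/mol, misses its barrier at B3LYP-D3(BJ)/def2-SVP by 0.7 kcal/mol: within the allowance; taken as it is, the barrier at B3LYP/def2-SVP misses that at B3LYP-D3(BJ)/def2-SVP by 1.1 kcal/mol; this step is one of the 181 steps counted.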